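`C[C@@H:6]1[CH:9]=[C:8](Br)[CH2:7][N:5]=[N:1]1>>C/[CH:6]=[CH:9]/[C:8](Br)=[CH2:7].[N:5]#[N:1]`

`C[C@@H:6]1[CH:9]=[C:8](C(F)(F)F)[CH2:7][N:5]=[N:1]1>>C/[CH:6]=[CH:9]/[C:8](C(F)(F)F)=[CH2:7].[N:5]#[N:1]`

The two reactions shown share their class: either one, taken from left to right as drawn, is a retro-Diels-Alder loss of dinitrogen from a 3,6-dihydropyridazine to a diene.

The single change between the two structures is on C8: the bromo member has a bromine atom there, and the trifluoromethyl member has a trifluoromethyl group. In each member the left-hand side is one molecule, a six-membered ring of C6, C9, C8, C7, N5 and N1, with double bonds at N5-N1 and C9-C8 and a methyl group on C6. The right-hand side is two molecules: dinitrogen, and an open-chain diene with the carbon sequence C6, C9, C8, C7. The bond changes are the same in both members. C6-N1 breaks and C7-N5 breaks, and the ring is gone. C6-C9 rises to a double bond, C8-C7 rises to a double bond, N5-N1 rises to a triple bond, and C9-C8 drops to a single bond. On the left-hand side the changed group sits on a ring carbon of the C9-C8 double bond. On the right-hand side it sits on an inner carbon of the diene, at the C8-C7 double bond, with C7 as the methylene end. On both sides C8 is bonded to C7, one end of the broken C7-N5 bond, and C9 stands between C8 and C6.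

A reaction energy is, for both members, the difference between the separate, relaxed molecules of the two sides, left-hand side subtracted from right-hand side; reactants and products keep the structures optimised at B3LYP-D3(BJ)/def2-SVP, at whichever level their energy is computed; what is compared throughout is the electronic reaction energy in the gas phase; lower means more negative or less positive, and a lower member is named only where the two differ by more than 1.0 kcal/mol.

At B3LYP/def2-SVP, -37.1 kcal/mol is computed as the reaction energy of the bromo member, -35.2 kcal/mol as that of the trifluoromethyl member: a difference of 1.9 kcal/mol, and the bromo member lies lower.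

The bromo member has a reaction energy of -32.9 kcal/mol at B3LYP-D3(BJ)/def2-SVP, the trifluoromethyl member one of -31.0 kcal/mol: a difference of 1.9 kcal/mol, and the bromo member lies lower.

The trifluoromethyl member's reaction energy less the bromo member's equals the energy of an exchange on paper, in which the trifluoromethyl member's reaction runs forwards and the bromo member's backwards.

The shifts from B3LYP/def2-SVP to B3LYP-D3(BJ)/def2-SVP are +4.2 kcal/mol (the bromo member) and +4.2 kcal/mol (the trifluoromethyl member): the difference stays at +1.9 kcal/mol, the same to the tenth.

For 315 counted pairs from 253 reactions of the class, the median shift of a reaction energy is 4.3 kcal/mol in size, the median change of a difference 0.4 kcal/mol; eight in ten differences change by 0.9 kcal/mol or less; 237 pairs can be ranked at B3LYP/def2-SVP, and at B3LYP-D3(BJ)/def2-SVP the ranking is unchanged in 217, reversed in none and lost, as too close, in 20; this pair is one of the pairs counted for the class.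

In the case of one more pair from this class, the difference at B3LYP/def2-SVP serves as the estimate at B3LYP-D3(BJ)/def2-SVP, to within 0.9 kcal/mol eight times out of ten; of the 237 ranked pairs the ranking survives in 217; a difference changes by 0.4 kcal/mol in the median, a reaction energy on its own shifts by 4.3 kcal/mol: at least twice as much; whether either level is right in itself, these counts do not say.

In this pair the difference is the same to the tenth at both settings, within the rule's 0.9 kcal/mol; the bromo member stays the lower member, at B3LYP/def2-SVP and at B3LYP-D3(BJ)/def2-SVP.

How often such an estimate holds was counted on some computed cases of the class; for further cases it may hold less often.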